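Read the groups at the reacting atoms straight off the drawing: `Clc1ccccc1[N:10]=[C:4]=[N:2]c1ccccc1Cl.[O:8]=[CH:6][OH:5]>>Clc1ccccc1[NH:10]/[C:4](=[N:2]/c1ccccc1Cl)[O:8][CH:6]=[O:5]`. As drawn, from left to right, this step is an addition of a carboxylic acid to a carbodiimide over a ring of six, giving the O-acylisourea. What sits on the central carbon of the left-hand molecule? C4 carries two double bonds, one to N10 and one to N2, and no other atom. Each of those nitrogens bears a chlorophenyl group, with the chlorine on the ring carbon next to the one joined to nitrogen. And the other molecule? You have formic acid: C6 carries one hydrogen, a double bond to O8 and a single bond to O5, and O5 carries H5. Which bonds must change? The new bond C4-O8 forms, and that uses the carbonyl oxygen of the acid. N10-H5 forms as well. O5-H5 breaks, so H5 passes from O5 to N10. What happens to the other bonds at these atoms? N10-C4 drops to a single bond. O8-C6 drops to a single bond, and C6-O5 rises to a double bond. Where does that leave the atoms in the product? N10 carries the former H5, its chlorophenyl group and C4. C4 is joined to O8, and O8 to C6, which now holds its hydrogen and the double bond to O5. One level serves throughout, B3LYP-D3(BJ)/def2-SVP, and the energies are electronic; the structures are the gas-phase ones throughout, and a solvent model is laid on them in single-point calculations; barriers are heights above the separated molecules. This step's barrier stands at 4.3 kcal/mol in the gas phase and at 6.9 kcal/mol in a conductor-like polarizable continuum model of toluene; that makes a shift of +2.6 kcal/mol. Taking the 53 counted steps of the class together, eight of ten shifts lie from +1.8 kcal/mol to +2.6 kcal/mol, around a median of +2.4 kcal/mol; this step, itself counted, lies at the upper edge of that span. If a further step of this class is in question, add 2.4 kcal/mol to the value in the gas phase, and the result estimates that step's barrier in the conductor-like model of toluene, in most cases within 0.6 kcal/mol, the span's greatest distance from the median; the margin is on the shift alone, not on how true the continuum model is. On the present step 4.3 kcal/mol plus 2.4 kcal/mol comes out at 6.7 kcal/mol, while the conductor-like model of toluene gives 6.9 kcal/mol, and that leaves 0.2 kcal/mol, inside the margin; had nothing been added, 2.6 kcal/mol would lie between the two.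

How often such an estimate holds was counted on some computed cases of the class; for further cases it may hold less often.

B3LYP-D3(BJ)/def2-SVP puts this step's gas-phase barrier too low: on the same geometries ωB97M-V/def2-TZVP gives 10.9 kcal/mol.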